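Two bonds have to be made in `N#CC[N:1]=[N+:6]=[N-:4].CN(C)C(=O)[C:9]#[CH:7]>>CN(C)C(=O)[c:9]1[n:1](CC#N)[n:6][n:4][cH:7]1`: N1-C9 and N4-C7, and none has to be broken outright. As drawn, from left to right, this step is a 1,3-dipolar cycloaddition of an azide to an alkyne. The azide is a chain of three nitrogen atoms, N1, N6 and N4, drawn with a double bond from N1 to N6 and another from N6 to N4, a formal positive charge on the middle atom N6 and a formal negative charge on the terminal atom N4. N1 carries a methylene group, and that methylene carbon carries a cyano group. The alkyne has its triple bond between C9 and C7: C7 is the terminal carbon and bears one hydrogen, while C9 bears the carbonyl carbon of a dimethylamide group. The two ends of the azide chain are the atoms that bond to the alkyne, N1 to the amide-bearing carbon and N4 to the hydrogen-bearing one. The product holds a new five-membered ring, a triazole free of formal charges, in which N1 bears the cyanomethyl group and C9 the dimethylamide group, side by side. B3LYP-D3(BJ)/def2-SVP, gas phase, for energies, geometries and harmonic frequencies alike; in this class two molecules meet at the saddle point, and both barriers count from the separated molecules. Zero-point energy is what a molecule's vibrations keep at absolute zero; a barrier takes in its change from starting point to saddle point. With zero-point energy the barrier of this step reads 8.6 kcal/mol, in electronic energy 7.7 kcal/mol: they differ by the correction, +0.9 kcal/mol. Among 177 steps of this class the correction runs from +0.5 kcal/mol to +0.9 kcal/mol in four cases of five, with +0.7 kcal/mol as its median; the step told here lies at the upper end of that range. With 0.7 kcal/mol added, the electronic barrier met the barrier with zero-point energy within 0.2 kcal/mol in at least four of five counted steps; the same serves for a further step of the class. Checked on this step itself: 8.4 kcal/mol from the rule, 8.6 kcal/mol from the calculation, a distance of 0.2 kcal/mol, inside the margin.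

How often such an estimate holds was counted on some computed cases of the class; for further cases it may hold less often.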